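In `O=C[C@H]1C[C@H:9]2[CH:4]=[N:3][C@@H:7]1[N:6]=[N:5]2>>O=C[C@H]1C[CH:9]=[CH:4][N:3]=[CH:7]1.[N:5]#[N:6]`, the aldehyde group sits on the ring carbon next to C7, and a methylene group stands next to C9. The step drawn here, read from left to right, is a retro-Diels-Alder loss of dinitrogen from the bicyclic adduct of an azine and an alkene. The reactant `O=C[C@H]1C[C@H:9]2[CH:4]=[N:3][C@@H:7]1[N:6]=[N:5]2` is a bicycle with C7 and C9 as its two bridgeheads, each bearing one hydrogen. Three bridges of two atoms each join them: N5 and N6, linked by a double bond, with N5 on C9 and N6 on C7; C4 and N3, linked by a double bond, with C4 on C9 and N3 on C7; and the methylene carbon with the aldehyde-bearing carbon. Each pair of bridges makes a six-membered ring. C9-N5 breaks and N6-C7 breaks, and N5-N6 rises to a triple bond in the dinitrogen `N#N`. In the monocyclic product `O=C[C@@H]1[CH:7]=[N:3][CH:4]=[CH:9]C1`, C9-C4 rises to a double bond next to the methylene carbon, C7-N3 rises to a double bond next to the aldehyde-bearing carbon, and N3-C4 drops to a single bond. Geometries from B3LYP-D3(BJ)/def2-SVP; on them electronic energies in the gas phase, barriers from the reactant at its lowest located minimum. At B3LYP-D3(BJ)/def2-SVP this step's barrier is 7.7 kcal/mol, at ωB97M-V/def2-TZVP 11.4 kcal/mol: a move by +3.7 kcal/mol. Among the 376 steps of its class computed alike the median move is +3.3 kcal/mol; between +2.8 kcal/mol and +3.8 kcal/mol lie eight of ten: this step lies inside that span. The barrier at ωB97M-V/def2-TZVP of a next step computed alike is estimated by its barrier at B3LYP-D3(BJ)/def2-SVP with the class's median added, give or take 0.5 kcal/mol: the sum lay that near in eight of ten or more of the steps counted. 3.7 kcal/mol is this step's miss with nothing added, 0.4 kcal/mol its miss with the median added (7.7 kcal/mol gives 11.0 kcal/mol, against 11.4 kcal/mol at ωB97M-V/def2-TZVP); the second is within the allowance. The 376 steps counted include this step.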